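The bonds we have to make and break stand in this drawing: `CC(C)/[CH:8]=[N+:4]1\CCC(=O)[N-:9]1.C[N:1]=[CH2:3]>>CC(C)[C@@H:8]1[N:4]2CCC(=O)[N:9]2[N:1](C)[CH2:3]1`. C8-C3 forms, and N9-N1 forms. C8-N4 drops to a single bond, and C3-N1 drops to a single bond. On the left, N4 carries a formal positive charge and N9 a formal negative charge; on the right, both atoms are neutral as drawn. C8 keeps its isopropyl group, N1 keeps its methyl group, and C3 starts as a methylene end. The product has a new five-membered ring.

As drawn, from left to right, this step is a 1,3-dipolar cycloaddition of an azomethine imine to an imine. This way round is one of two ways in which these two partners could add; calculation alone does not settle which way such partners take in an experiment.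

Let us put the open questions on the board. How high is the climb to the saddle point that links these structures? How many numbers can we honestly call the barrier of that one saddle point? What happens to the number as we move from one kind of energy to the next? And where does the step end?

We need a convention to start from: unless the sentence names something else, read every energy as electronic energy at ωB97M-V/def2-TZVP on geometries from B3LYP-D3(BJ)/def2-SVP in the gas phase and every barrier as measured from the separated molecules. For the exo transition state, the calculation finds a barrier that comes to 13.9 kcal/mol above the separated molecules, in electronic energy at ωB97M-V/def2-TZVP//B3LYP-D3(BJ)/def2-SVP in the gas phase.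

Now we walk through the other kinds of energy, one at a time, all for this same saddle point. Zero-point energy is the vibrational energy that molecules keep even in their lowest vibrational state. With that term included, we write a barrier that comes to 15.9 kcal/mol above the separated molecules, in electronic energy with zero-point energy at ωB97M-V/def2-TZVP//B3LYP-D3(BJ)/def2-SVP in the gas phase. Enthalpy is the next kind on our list, and here the board carries a barrier that comes to 14.9 kcal/mol above the separated molecules, in enthalpy at ωB97M-V/def2-TZVP//B3LYP-D3(BJ)/def2-SVP in the gas phase. Free energy comes next, and the calculation places a barrier that comes to 29.5 kcal/mol above the separated molecules, in free energy (harmonic, 1 atm) at ωB97M-V/def2-TZVP//B3LYP-D3(BJ)/def2-SVP in the gas phase beside the others. Now we turn to the treatment of the low modes, and we note a barrier that comes to 29.2 kcal/mol above the separated molecules, in free energy (low modes after Grimme, 1 atm) at ωB97M-V/def2-TZVP//B3LYP-D3(BJ)/def2-SVP in the gas phase.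

We go back to the harmonic treatment and change the standard state. That entry on the board is a barrier that comes to 27.6 kcal/mol above the separated molecules, in free energy (harmonic, 1 M) at ωB97M-V/def2-TZVP//B3LYP-D3(BJ)/def2-SVP in the gas phase. With the low modes treated after Grimme at this same standard state, we arrive at a barrier that comes to 27.3 kcal/mol above the separated molecules, in free energy (low modes after Grimme, 1 M) at ωB97M-V/def2-TZVP//B3LYP-D3(BJ)/def2-SVP in the gas phase.

And where does the step lead? The step has a -10.0 kcal/mol reaction energy between the minima at the two ends of the path, in electronic energy at ωB97M-V/def2-TZVP//B3LYP-D3(BJ)/def2-SVP in the gas phase. It also has a -5.3 kcal/mol reaction energy between the minima at the two ends of the path, in electronic energy at B3LYP-D3(BJ)/def2-SVP in the gas phase.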